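The bonds to break in `CC(C)O[C:5]1=[CH:9][C@@H:4](C)[S:2](=O)(=O)[CH2:3]1>>CC(C)O[C:5](/[CH:9]=[CH:4]\C)=[CH2:3].O=[S:2]=O` are C4-S2 and C3-S2, and S2 leaves with its two oxygens as sulfur dioxide. C4-C9 rises to a double bond, C5-C3 rises to a double bond, and C9-C5 drops to a single bond. The ring opens into an open-chain diene, with C3 as a methylene end and C4 as a double-bond carbon bearing a methyl group and one hydrogen; the new C4-C9 double bond is drawn (Z). The starting molecule is a ring of five atoms: sulfur and four carbons. Its sulfur S2 carries two oxygens, each on a double bond, and is joined to two saturated ring carbons. One of them, C3, is a methylene next to C5. The other, C4, is a stereocentre with a methyl group and one hydrogen, next to C9. C5 and C9 share the one carbon-carbon double bond of the ring. C9 bears one hydrogen, and C5 bears an isopropoxy group, attached through its oxygen.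
A card (a summary in numbers, counted over reactions of one class) of this reaction's class rests on 35 reactions that we have computed ourselves; each is, as drawn, a cheletropic loss of sulfur dioxide from a 3-sulfolene to a diene; these reactions all start from a 3-sulfolene with a methyl group on a saturated ring carbon and a group on a double-bond carbon; for each the path counted is the one that forms the new stereogenic double bond in the (Z) form. From member to member of the card the group on the double-bond carbon farther from the methyl group changes; as drawn they differ in nothing else. Measured from the minimum at the reactant end of the path, every barrier here is an electronic energy at ωB97M-V/def2-TZVP//B3LYP-D3(BJ)/def2-SVP in the gas phase. 37.7 kcal/mol is the card's median barrier, and 36.5 kcal/mol to 39.0 kcal/mol holds eight of ten of its barriers. For a member left out, the estimate by the others' median lies 0.9 kcal/mol from its calculated barrier on the mean; it comes within two kcal/mol for 94% of the members. The card's estimate for this reaction, made without it, comes to 37.7 kcal/mol. 34.5 kcal/mol is the barrier from this reaction's own calculation. Of the card's barriers eight in ten fill a range, and this one lies under its lower end. The estimate is 3.2 kcal/mol too high; this miss is larger than the card's mean error, 0.9 kcal/mol. Of the two breaking bonds the card counts, in each reaction, the shorter and the longer; at the saddle point, in eight of ten of the card's reactions the shorter breaking bond (C3-S2 here) measures between 2.16 Å and 2.30 Å; the card's estimate is 2.24 Å, the calculated length 2.08 Å; in eight of ten of the card's reactions the longer breaking bond (C4-S2 here) measures between 2.42 Å and 2.52 Å; the card's estimate is 2.46 Å, the calculated length 2.47 Å.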